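Drawn with its labels, the step runs `C[C:6](=[S:5])[O:3][c:7]1ccccc1C1CC1>>C[C:6]([S:5][c:7]1ccccc1C1CC1)=[O:3]`. On the left, C6 carries a methyl group, a double bond to S5 and a single bond to O3. O3 joins C6 to C7, and C7 belongs to a benzene ring. The ring carbon next to C7 bears a cyclopropyl group, a three-membered ring of carbon. S5 is bound to C6 alone. On the right, C6 still carries its methyl group, O3 is bound to C6 alone, and S5 joins C6 to C7. Oxygen and sulfur have swapped roles: the left side has sulfur doubly bound and oxygen singly bound at C6, and the right side has the reverse. C7 keeps its two ring neighbours on both sides, and only its third partner differs.

The atoms to watch are four: O3, C6, S5 and C7. At C7, C7-S5 forms and C7-O3 breaks. At C6, O3-C6 rises to a double bond and C6-S5 drops to a single bond. No bond of the methyl group, of the benzene ring or of the cyclopropyl ring is drawn as changing. As drawn, from left to right, this step is a 1,3 shift of an aryl group from oxygen to sulfur in O-aryl thiono compounds.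

What the drawing leaves open is the path between the two structures: its energy and the state of the bonds at C7 along the way. For what comes next, the level is B3LYP-D3(BJ)/def2-SVP in the gas phase, the energies are given in electronic energy and a barrier is counted from the minimum at the reactant end of the path, unless something else is named. Throughout, the bond orders are of Wiberg's kind, in the IAO basis. The path runs in one stage. The bonds to watch are C7-S5 and C7-O3: once 2% of the stretch of the path in which the bonds change lies behind, the electronic energy at B3LYP-D3(BJ)/def2-SVP in the gas phase has come to 16.3 kcal/mol above the minimum at the reactant end of the path; C7-S5 measures 2.61 Å (bond order 0.06), C7-O3 measures 1.47 Å (0.89).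

Where on the path does the transition state lie? The transition state is reached at 49% of the stretch of the path in which the bonds change.

How far have the bonds at C7 gone by then? At the transition state the two forming and breaking bonds stand, on average, at 54% of their change in bond order; under 40% counts as early and over 60% as late, so it is central; the per cent of the stretch measures something else, the place on the way.

How high does the transition state stand? The calculation gives a barrier of 41.5 kcal/mol in electronic energy above the minimum at the reactant end of the path at B3LYP-D3(BJ)/def2-SVP in the gas phase. Beside it stands a barrier of 43.9 kcal/mol in electronic energy above the minimum at the reactant end of the path at ωB97M-V/def2-TZVP//B3LYP-D3(BJ)/def2-SVP in the gas phase.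

Beyond the transition state, attention returns to C7 and to its two partners, S5 and O3. For C7-S5 and C7-O3, once 77% of the stretch of the path in which the bonds change lies behind, the electronic energy at B3LYP-D3(BJ)/def2-SVP in the gas phase has come to 30.0 kcal/mol above the minimum at the reactant end of the path; C7-S5 measures 2.14 Å (bond order 0.84), C7-O3 measures 2.14 Å (0.11). The point at 77% of that stretch is not the path's end: its energy stands 40.8 kcal/mol above the minimum at the product end of the path. The step has a reaction energy that comes to -10.8 kcal/mol in electronic energy between the minima at the two ends of the path at B3LYP-D3(BJ)/def2-SVP in the gas phase.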